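The reactant is a spiro compound: a four-membered carbon ring that carries a ketone shares one carbon with an epoxide. The product is a cyclobutenone with a methoxy group on the double bond. The labelled reaction is `O=C1C[C:7]2(O[CH2:1]2)[CH2:5]1>>O=C1C[C:7](O[CH3:1])=[CH:5]1`. C7 is the spiro carbon, common to both rings. C1 is the methylene carbon of the epoxide, bonded to C7 and to the ring oxygen. C5 is a methylene carbon of the cyclobutanone, placed between C7 and the carbonyl carbon, and H5 is one of its hydrogens. Reading forward from the drawing, C7-C1 breaks, so the epoxide opens at its carbon-carbon bond while the oxygen stays attached to both carbons. C5-H5 breaks and C1-H5 forms, which turns the former epoxide methylene into the methyl of the methoxy group. C7-C5 rises to a double bond. At the transition state the reacting atoms C1, H5, C5 and C7 form a ring of four atoms.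

What charge do these four atoms bear along the path?

The IAO charges on the named atoms, at B3LYP-D3(BJ)/def2-SVP, in e, each at the reactant end of the path, at the transition state and at the product end: H5 0.15, 0.32, 0.14; C5 -0.34, -0.39, -0.28; C7 0.21, 0.25, 0.25; C1 -0.07, -0.15, -0.18.

The atom that changes its partner is H5, which starts on the carbon next to the carbonyl group and ends in the methyl group on oxygen. How does its charge at the saddle point stand against its charge at the two ends? In the calculation, H5 is more positive at the transition state than at either end of the path: by 0.17 e than at the reactant end, by 0.18 e than at the product end. For the four atoms as a set, taken together, the named atoms bear more charge, whatever its sign, at the transition state than at either end of the path.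

The next question concerns the bonds. How far has each of them come at the saddle point?

Bond by bond, the Wiberg order (IAO basis, at B3LYP-D3(BJ)/def2-SVP) at the reactant end of the path, then at the transition state, then at the product end: C1-H5 0.00, 0.19, 0.95; C5-H5 0.94, 0.19, 0.00; C7-C1 0.99, 0.47, 0.00; C7-C5 0.97, 1.00, 1.60.

Two of the bonds involve the migrating hydrogen, one to the ring carbon C5 that it leaves and one to the epoxide carbon C1 that receives it; the third is the carbon-carbon bond of the epoxide. Which of the three has gone furthest through its change? According to the computed orders, of the bonds that form or break, C5-H5, which breaks, has come furthest at the transition state, 80% of its change in bond order, and C1-H5, which forms, least, 19%. How evenly is the change spread over these bonds? As a single measure, the synchronicity at the transition state is 0.69: it is counted only over the bonds that form or break (C1-H5, C5-H5 and C7-C1), not over those that only change their order, and 1 would mean that all of them have gone through the same share of their change in bond order.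

What remains is the height of the saddle point with its ring of four reacting atoms. The calculation gives a barrier of 86.0 kcal/mol in electronic energy above the minimum at the reactant end of the path at ωB97M-V/def2-TZVP//B3LYP-D3(BJ)/def2-SVP in the gas phase.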